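I begin where the forecaster began, with the structures: `C[C:4]#[N+:3][S-:1].CS[CH:2]=[CH2:7]>>CS[C@H:2]1[C:4](C)=[N:3][S:1][CH2:7]1`.

As drawn, from left to right, this step is a 1,3-dipolar cycloaddition of a nitrile sulfide to an alkene.

Partner A is `C[C:4]#[N+:3][S-:1]`, which bears S1, N3 and C4, and partner B is `[CH2:7]=[CH:2]SC`, which bears C2 and C7.

I read the drawing. C4 carries the methyl group and is triply bonded to N3. S1 carries the negative formal charge and N3 the positive one. C2 carries the methylthio group, and C7 is the methylene end. Two bonds form: C4-C2 and S1-C7. C2-C7 drops to a single bond. C4-N3 drops to a double bond. The drawn product holds a five-membered ring. I commit to that reading and follow the forecaster's reasoning.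

To the forecaster, partner A looked energy-rich and weakly bound. The forecaster judged partner B to be electron rich. It reasoned that the methylthio group on C2 would act as a pi donor. From these two readings it expected a small frontier gap. It guessed a figure for the barrier from that small gap.

Next comes the character of the saddle point. The forecaster reasoned that two new sigma bonds from a reactive partner A would release plenty of energy. That release should make the transition state early. The ring should still be far from closed at that point.

Now the lengths. The forecaster expected the two forming bonds to differ. It reasoned that a carbon-carbon bond would be short in the product. It expected C4-C2 to be partly formed and to be the tighter contact. It argued that C2 would offer the strongest stabilising interaction with C4, which is probably mistaken, since the methylthio group makes C7 the nucleophilic end of the alkene. One would expect the sulfur-carbon contact to be the looser one, with a long product bond and a large, polarisable sulfur. It guessed one length for each bond.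

I leave the forecast there and turn to the calculation. I fix the convention: unless something else is named, an energy here is an electronic energy at B3LYP-D3(BJ)/def2-TZVP on geometries from B3LYP-D3(BJ)/def2-SVP in the gas phase, and a barrier is counted from the separated molecules.

I begin with the two ends of the step. Between them I get a reaction energy of -39.9 kcal/mol in electronic energy between the separate, relaxed molecules of the two sides at B3LYP-D3(BJ)/def2-TZVP//B3LYP-D3(BJ)/def2-SVP in the gas phase.

Now the climb. With the saddle point and the minima on both sides kept as optimised at B3LYP-D3(BJ)/def2-SVP, the barrier in electronic energy above the separated molecules in the gas phase comes to 5.8 kcal/mol at B3LYP-D3(BJ)/def2-SVP, 10.7 kcal/mol at M06-2X/6-311+G(d,p), 7.8 kcal/mol at PBE0-D3(BJ)/def2-TZVP, 13.5 kcal/mol at ωB97X-D/def2-TZVP and 9.0 kcal/mol at B3LYP-D3(BJ)/def2-TZVP. The blind forecast of 14.0 kcal/mol for the barrier in electronic energy above the separated molecules at B3LYP-D3(BJ)/def2-TZVP//B3LYP-D3(BJ)/def2-SVP in the gas phase was 5.0 kcal/mol too high.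

What does reaching the saddle point cost each partner? The electronic distortion energy of partner A at B3LYP-D3(BJ)/def2-SVP in the gas phase, 16.9 kcal/mol, is larger than that of partner B, 7.8 kcal/mol. Against that stands an electronic interaction energy of -18.8 kcal/mol between the two distorted partners at the transition state at B3LYP-D3(BJ)/def2-SVP in the gas phase.

Now the geometry, one bond at a time. I go to the carbon-carbon bond. I note a C4-C2 distance of 1.52 Å at the product end of the path. Back along the path I find a C4-C2 distance of 2.22 Å at the transition state. The forecast of 2.25 Å for C4-C2 was 0.03 Å too long, which counts as a hit.

Now the sulfur-carbon bond. I note an S1-C7 distance of 1.85 Å at the product end of the path. The optimised saddle point has an S1-C7 distance of 2.67 Å at the transition state. The forecast of 2.50 Å for S1-C7 was 0.17 Å too short.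

How far have the two bonds come? By bond order is meant the Wiberg bond order in the IAO basis, by charge the IAO charge, at B3LYP-D3(BJ)/def2-SVP. I write down a C4-C2 bond order of 0.30 at the transition state and an S1-C7 bond order of 0.30. The two bonds already in place stand at a C4-N3 bond order of 2.18 and a C2-C7 bond order of 1.60.

I check the charge on sulfur. I see -0.15 e on S1 at the reactant end of the path, and then 0.00 e on S1 at the transition state.

Now the progress of each forming bond. C4-C2 has covered 30% of the way to its product bond order. S1-C7 has covered 31% of the way to its product bond order. S1-C7 and C4-C2 are about equally far along at the transition state. The path has a single stage. On average the two forming bonds stand at 30% of their change in bond order at the transition state. The blind forecast that the transition state would be early holds: the transition state is early. On the same geometries the more reliable ωB97M-V/def2-TZVP gives this step a reaction energy of -49.4 kcal/mol. ωB97M-V/def2-TZVP also gives this step a barrier of 11.0 kcal/mol, though there it is not clearly the better level.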